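Bonds to make and break, read off `Cc1ccc([N+:3](=[CH2:4])[CH-:1]/[CH:8]=[CH:7]/C)cc1>>Cc1ccc([N:3]2[CH2:4][C@@H:7](C)[CH:8]=[CH:1]2)cc1`: C4-C7 has to be made, N3-C4 drops to a single bond, C8-C7 drops to a single bond, and C1-C8 rises to a double bond. As drawn, from left to right, this step is a 1,5-electrocyclisation of a C-vinyl azomethine ylide. The reactant `[CH2:4]=[N+:3]([CH-:1]/[CH:8]=[CH:7]/C)c1ccc(C)cc1` carries formal charges on neighbouring atoms: plus on N3, minus on C1. N3 bears a para-tolyl group, a benzene ring with a methyl group para to the nitrogen. C4 is a methylene end, double-bonded to N3. C1 bears one hydrogen and links N3 to the alkene carbons C8 and C7, drawn E, and C7 carries a methyl group and one hydrogen. The product `Cc1ccc([N:3]2[CH:1]=[CH:8][C@H:7](C)[CH2:4]2)cc1` has no formal charges and holds a ring of five atoms, running N3, C4, C7, C8, C1 and back to N3. C7 is a stereocentre in that ring, drawn with one configuration. N3 is bonded to the alkene carbon C1, which makes an enamine unit. The level is B3LYP-D3(BJ)/def2-SVP throughout, and the kind of energy is electronic; nothing was optimised in a solvent model: the gas-phase geometries are kept, and the energy in such a model is computed on them as they are; barriers are heights above the reactant at its lowest located minimum. This step's barrier is 9.3 kcal/mol in a conductor-like polarizable continuum model of acetonitrile and 8.9 kcal/mol in the SMD (solvation model based on density) continuum model of acetonitrile, a shift of -0.4 kcal/mol with the change of model. Looking at all 169 counted steps of this class, the median of the shifts is -0.5 kcal/mol, and -0.6 kcal/mol to -0.3 kcal/mol is the span of eight in ten; this step is one of the counted; it lies within that span. For a further step that belongs to this class, the estimate of the barrier in the SMD model of acetonitrile is the value in the conductor-like model of acetonitrile less 0.5 kcal/mol, plus or minus 0.2 kcal/mol, the farthest that the span runs from its median; the margin takes up the spread of the shift: how near a continuum model comes to a real solvent is another matter. Taking this step as the case, 9.3 kcal/mol less 0.5 kcal/mol is 8.8 kcal/mol, while the SMD model of acetonitrile gives 8.9 kcal/mol; the two lie 0.1 kcal/mol apart, inside the margin; the barrier in the conductor-like model of acetonitrile, left as it is, lies 0.4 kcal/mol from the value computed in the SMD model of acetonitrile.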